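The bonds to be made in `COC(=O)[N:6]=[N+:3]=[N-:4].c1coc([C:2]#[CH:9])c1>>COC(=O)[n:6]1[n:3][n:4][c:2](-c2ccco2)[cH:9]1` are N6-C9 and N4-C2, and no bond is broken outright. N6 is the azide nitrogen that carries the methoxycarbonyl group, and N4 is the terminal azide nitrogen. C9 is the alkyne carbon with its hydrogen, and C2 is the alkyne carbon that carries the furan ring. The new ring of the product has five members: three nitrogens and two carbons.

As drawn, from left to right, this step is a 1,3-dipolar cycloaddition of an azide to an alkyne.

How high is the barrier to this ring closure at the level where the geometries were found? The saddle point and the minima on both sides were optimised at B3LYP-D3(BJ)/def2-SVP. The setting, unless another is named: electronic energy, B3LYP-D3(BJ)/def2-SVP, the gas phase, with a barrier measured from the separated molecules. For the saddle point of this step, the calculation finds a barrier that comes to 13.1 kcal/mol above the separated molecules, in electronic energy at B3LYP-D3(BJ)/def2-SVP in the gas phase.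

What do other levels give for the same structures? Begin with the same functional and another basis set. This single point yields a barrier that comes to 17.1 kcal/mol above the separated molecules, in electronic energy at B3LYP-D3(BJ)/def2-TZVP//B3LYP-D3(BJ)/def2-SVP in the gas phase.

Now keep that basis set and take another functional. The saddle point then stands at a barrier that comes to 21.7 kcal/mol above the separated molecules, in electronic energy at ωB97X-D/def2-TZVP//B3LYP-D3(BJ)/def2-SVP in the gas phase.

What remains is a level that differs from the geometry's own in functional and in basis set. Here the calculation has a barrier that comes to 17.9 kcal/mol above the separated molecules, in electronic energy at M06-2X/6-31G(d)//B3LYP-D3(BJ)/def2-SVP in the gas phase.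

And the two ends of the step, the separate molecules on the left and the ring on the right? At the level of the geometries, the step has a -69.5 kcal/mol reaction energy between the separate, relaxed molecules of the two sides, in electronic energy at B3LYP-D3(BJ)/def2-SVP in the gas phase. The single point with the same functional comes to a -61.5 kcal/mol reaction energy between the separate, relaxed molecules of the two sides, in electronic energy at B3LYP-D3(BJ)/def2-TZVP//B3LYP-D3(BJ)/def2-SVP in the gas phase. The next single point, with the same basis set as that one, comes to a -67.7 kcal/mol reaction energy between the separate, relaxed molecules of the two sides, in electronic energy at ωB97X-D/def2-TZVP//B3LYP-D3(BJ)/def2-SVP in the gas phase. The remaining level has a -74.3 kcal/mol reaction energy between the separate, relaxed molecules of the two sides, in electronic energy at M06-2X/6-31G(d)//B3LYP-D3(BJ)/def2-SVP in the gas phase.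

How far, then, does each barrier stand from the one at the geometry's own level? Take the levels in the same order, beginning with the one that keeps the functional. There, in electronic energy in the gas phase, the change from B3LYP-D3(BJ)/def2-SVP to B3LYP-D3(BJ)/def2-TZVP//B3LYP-D3(BJ)/def2-SVP raises the barrier, counted from the separated molecules, by 4.0 kcal/mol. Next comes the level with the other functional. For this one, in electronic energy in the gas phase, the change from B3LYP-D3(BJ)/def2-SVP to ωB97X-D/def2-TZVP//B3LYP-D3(BJ)/def2-SVP raises the barrier, counted from the separated molecules, by 8.6 kcal/mol. The level that differs in both comes at the end of the list. For it, in electronic energy in the gas phase, the change from B3LYP-D3(BJ)/def2-SVP to M06-2X/6-31G(d)//B3LYP-D3(BJ)/def2-SVP raises the barrier, counted from the separated molecules, by 4.8 kcal/mol.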